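`CN=[C:1]=[N:6]c1ccccc1OC.C[C:4](=[O:3])[OH:8]`

Which bonds between C1, N6, O3, O8 and H8 have to be made and broken in `CN=[C:1]=[N:6]c1ccccc1OC.C[C:4](=[O:3])[OH:8]>>C/N=[C:1](/[NH:6]c1ccccc1OC)[O:3][C:4](C)=[O:8]`?

The step drawn here, read from left to right, is an addition of a carboxylic acid to a carbodiimide over a ring of six, giving the O-acylisourea.

What stands on the left? Two molecules. The carbodiimide has C1 as its central carbon, and C1 is double-bonded to N6. The other molecule is acetic acid: C4 bears O3 as its carbonyl oxygen and O8 as its hydroxyl oxygen, and H8 is the hydroxyl hydrogen on O8.

What stands on the right? One molecule, holding every heavy atom of both partners.

Which bonds are new and which are gone? C1-O3 and N6-H8 are the two new bonds, and O8-H8 is the one that breaks. N6-C1 drops to a single bond, and O3-C4 drops to a single bond. C4-O8 rises to a double bond. The carbonyl oxygen of the product is O8, and O3 is the oxygen that links C1 to C4.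

What sits at the reacting atoms? N6 carries a benzene ring, and that ring has a methoxy group on the carbon next to the one bound to N6. The second nitrogen on C1 carries a methyl group, and C4 carries a methyl group too. C1 has two neighbours on the left and three on the right. N6 has no hydrogen on the left, and H8 is its one hydrogen on the right. Neither side carries a formal charge.

Throughout this class two molecules become one; a reaction energy here is the product side's energy less the reactant side's, taken between the separate, relaxed molecules of the two sides; geometries, harmonic frequencies and energies are all computed at B3LYP-D3(BJ)/def2-SVP in the gas phase; for the free energies every species is an ideal gas at 1 atm and 298.15 K; the entropy term is minus the temperature times the change of entropy, product side less reactant side, a plus sign for entropy lost.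

A correction of +15.3 kcal/mol leads from this step's reaction energy of -19.5 kcal/mol in electronic energy to -4.2 kcal/mol in free energy.

+13.3 kcal/mol is the entropy term by itself: two freely moving molecules have become one, which trades translation and rotation for vibration; what is left of the correction, +2.0 kcal/mol, is zero-point energy and thermal enthalpy.

Over all 30,148 computed steps in which two molecules become one, whatever their class, none larger than 28 non-hydrogen atoms, the corrections centre on a median of +18.1 kcal/mol, with four in five between +16.0 kcal/mol and +19.8 kcal/mol; so the rule by the count of molecules reads, for a step of no known class: its electronic reaction energy plus 18.1 kcal/mol, with 2.1 kcal/mol as the margin. That count is mostly of cycloadditions, though, and a whole class of any kind can lie outside its margin, often at about 15 kcal/mol.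

In this one class 71 steps are counted: median correction +15.3 kcal/mol, four fifths of them between +14.6 kcal/mol and +16.4 kcal/mol; this step's own correction lies inside that range.

The class's own rule puts the reaction energy in free energy of a further step of the class at its electronic reaction energy plus 15.3 kcal/mol, margin 1.1 kcal/mol, and at least four in five of the counted corrections lie that near the median; neither margin says how accurate a reaction energy is at this level: each measures the spread of the correction.

Worked on this step, the rule by the count of molecules gives -1.4 kcal/mol; the calculation has -4.2 kcal/mol; the two lie 2.8 kcal/mol apart, outside the count's margin of 2.1 kcal/mol.

With the class's median, -19.5 kcal/mol plus 15.3 kcal/mol, the estimate for this step, -4.2 kcal/mol, meets the computed value to the tenth; the nearer estimate is the class's.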